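The forecaster could see the two drawn molecules, the list of bonds that change, and the method to be used. It could see no energy, no length and no charge from the calculation. Here partner A is `C[CH-:4]/[NH+:8]=[N:3]/O`, which bears N3, C4 and N8, and partner B is `N[CH:1]=O`, which bears C1 and H1. As drawn, C4 carries a formal negative charge and a methyl group, N8 carries a formal positive charge and is double-bonded to N3, and N3 bears a hydroxyl group. On the other molecule C1 is a carbonyl carbon with an amino group and the hydrogen H1. In the product the former H1 sits on C4 and C1 sits on N3. That means C4-H1 forms, N3-C1 forms and C1-H1 breaks, all in the same step.

The forecaster reasoned that the polarity of this exchange was awkward. It thought that a carbanion carbon would have to take a hydrogen that should be neither acidic nor strongly hydridic. The forecaster argued that the carbonyl group should make C1 open to attack by N3, and that this attack should push electron density along the breaking bond toward C4. It reasoned further that the amino group would blunt the electrophilic character of C1 by donation into the carbonyl group. Breaking a strong bond to hydrogen in a cyclic array was expected to be costly, so the forecaster guessed its barrier on the demanding side. The forecaster assumed that the reaction would give off a good deal of energy, since the charge separation would disappear. From that the forecaster inferred that the transition state should not be late, and it judged that two partial bonds of moderate progress should make it central. The light, bridging hydrogen was expected to lie about midway between the two carbons. The nitrogen-carbon contact was expected to be still stretched at that point.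

Now to the optimised saddle point, starting with the geometry. The hydrogen in flight is found with C4-H1 at 1.44 Å at the transition state, and on the side it leaves the structure has C1-H1 at 1.35 Å. On the distance to the receiving carbon, the forecast of 1.35 Å for C4-H1 is 0.09 Å shorter than the calculated value and counts as a hit. The heavy-atom contact comes next, and the structure has N3-C1 at 2.00 Å. The forecast of 2.00 Å for N3-C1 is exactly the calculated value and counts as a hit. The motion across the saddle point belongs to a single imaginary frequency of 1085i cm-1. Within that motion, of the stretching of the three forming and breaking bonds in the imaginary mode, C4-H1 makes up 48%, while of the stretching of the three forming and breaking bonds in the imaginary mode, C1-H1 makes up 51%.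

How far have the bonds come? A word on definitions is needed: charges are IAO charges and bond orders are Wiberg bond orders in the IAO basis, at B3LYP-D3(BJ)/def2-SVP. By that yardstick C4-H1 has covered 45% of the way to its product bond order at the transition state, and N3-C1 has covered 39% of the way to its product bond order. For the bond that is given up, C1-H1 has covered 44% of the way to its product bond order. Across all of them, on average the three forming and breaking bonds stand at 42% of their change in bond order, and the calculation assigns a synchronicity of 0.95 at the transition state. As to where the saddle point lies along the path, the blind forecast that the transition state would be central holds: this is a central transition state.

That leaves the height of the climb. The convention is this: barriers are counted from the complex of the two partners; unless something else is named they are given in electronic energy, in the gas phase, at ωB97M-V/def2-TZVP//B3LYP-D3(BJ)/def2-SVP. From the product side the path ends at a reaction energy of -34.0 kcal/mol in electronic energy between the minima at the two ends of the path at ωB97M-V/def2-TZVP//B3LYP-D3(BJ)/def2-SVP in the gas phase. Two other functionals were tried on the same geometries, and one of them yields a barrier of 28.1 kcal/mol in electronic energy above the complex of the two partners at B3LYP-D3(BJ)/def2-SVP in the gas phase. The other yields a barrier of 27.8 kcal/mol in electronic energy above the complex of the two partners at M06-2X/def2-TZVP//B3LYP-D3(BJ)/def2-SVP in the gas phase. The reference method comes out with a barrier of 26.6 kcal/mol in electronic energy above the complex of the two partners at ωB97M-V/def2-TZVP//B3LYP-D3(BJ)/def2-SVP in the gas phase. Set against that number, the blind forecast of 33.0 kcal/mol for the barrier in electronic energy above the complex of the two partners at ωB97M-V/def2-TZVP//B3LYP-D3(BJ)/def2-SVP in the gas phase lies 6.4 kcal/mol over the calculated value.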